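The forecaster could see the structures, the bonds that change, the level, the medium and what was asked. It could see no number from the calculation. I start from the same drawing: `O=[N+]([O-])c1cccc(-[c:1]2[n:3][n:7][cH:5][n:9][n:10]2)c1.CO[C:4]#[CH:2]>>CO[C:4]1=[CH:2][C@@:1]2(c3cccc([N+](=O)[O-])c3)[N:3]=[N:7][C@@H:5]1[N:9]=[N:10]2`.

As drawn, from left to right, this step is a Diels-Alder reaction of an azine with an alkyne.

I fix the names now: partner A is `O=[N+]([O-])c1cccc(-[c:1]2[n:3][n:7][cH:5][n:9][n:10]2)c1`, which bears C1, N3, C5, N7, N9 and N10, and partner B is `[CH:2]#[C:4]OC`, which bears C2 and C4.

I walk round the ring. It has six atoms: C1, N3, N7, C5, N9 and N10. C1 carries the nitrophenyl group. C5 carries a hydrogen. On the alkyne, C4 carries the methoxy group and C2 carries a hydrogen. Two bonds form: C1-C2 and C5-C4. C2-C4 is drawn triple in partner B and double in the product. N3-N7 rises to a double bond. N10-N9 rises to a double bond. Each of C1-N3, C1-N10, N7-C5 and N9-C5 drops to a single bond.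

Now the forecaster's reasoning. The forecaster reasoned that the methoxy group would push density along the triple bond and make C2 the nucleophilic end. It reasoned that the four ring nitrogens and the nitrophenyl group would make the ring very electrophilic. The forecaster concluded that C1 would be the better partner for C2. It expected C1-C2 to be well advanced and C5-C4 to trail as a long, weak contact. The forecaster reasoned that two new carbon-carbon sigma bonds would make the reaction strongly exothermic. It concluded that this would push the transition state early. The forecaster thought the barrier would depend on how well the filled alkyne orbital meets the empty orbital of the ring carbons. It guessed a value for the barrier and for each forming length.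

I go to the optimised saddle point and take one bond at a time. The bond at the aryl-bearing carbon comes first, and the calculation has a C1-C2 distance of 2.25 Å at the transition state.

The forecast of 2.25 Å for C1-C2 proved exactly right, which counts as a hit.

The path closes this bond at a C1-C2 distance of 1.50 Å at the product end of the path.

Next comes the bond to the methoxy-bearing carbon. The computed saddle point has a C5-C4 distance of 2.12 Å at the transition state.

The forecast of 2.75 Å for C5-C4 proved 0.63 Å too long.

The path closes this one at a C5-C4 distance of 1.49 Å at the product end of the path.

I set the two side by side: C5-C4 at the transition state, 2.12 Å, is shorter than C1-C2, 2.25 Å. By these lengths, the guess that C5-C4 would trail C1-C2 does not hold.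

Distances are one measure. I want bond orders too, and here by bond order is meant the Wiberg bond order in the IAO basis, by charge the IAO charge, at B3LYP-D3(BJ)/def2-SVP. At the saddle point, the bond order of C1-C2 at the transition state, 0.29, and that of C5-C4, 0.33, are about the same. Measured against the product, C1-C2 has covered 28% of the way to its product bond order at the transition state, and C5-C4 has covered 33% of the way to its product bond order. I take the mean: the two forming bonds have made 30% of their change in bond order on average.

Where does that place the saddle point on the path?

The blind forecast that the transition state would be early holds: the saddle point is early.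

I look at the ring next. The nitrogen pairs show an N3-N7 bond order of 1.60 at the transition state and an N10-N9 bond order of 1.60. The carbon-nitrogen bonds at the aryl-bearing carbon show a C1-N3 bond order of 1.23 and a C1-N10 bond order of 1.23. Those at the hydrogen-bearing carbon show an N7-C5 bond order of 1.25 and an N9-C5 bond order of 1.25. The alkyne unit has a C2-C4 bond order of 2.35. As for the shape of the profile, the path runs in one stage.

Now the energies, with one convention: unless something else is named, barriers are counted from the separated molecules and given in electronic energy, in the gas phase, at ωB97M-V/def2-TZVP//B3LYP-D3(BJ)/def2-SVP.

What do the two partners pay to reach that shape? In the calculation, the electronic distortion energy of partner A at B3LYP-D3(BJ)/def2-SVP in the gas phase, 17.4 kcal/mol, is larger than that of partner B, 11.5 kcal/mol.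

Against that cost stands an electronic interaction energy of -16.5 kcal/mol between the two distorted partners at the transition state at B3LYP-D3(BJ)/def2-SVP in the gas phase.

The whole step comes out at a reaction energy of -47.0 kcal/mol between the separate, relaxed molecules of the two sides, in electronic energy at ωB97M-V/def2-TZVP//B3LYP-D3(BJ)/def2-SVP in the gas phase.

I have two figures for the climb. One is a barrier of 12.5 kcal/mol above the separated molecules, in electronic energy at B3LYP-D3(BJ)/def2-SVP in the gas phase.

The other, the one I count by, is a barrier of 15.6 kcal/mol above the separated molecules, in electronic energy at ωB97M-V/def2-TZVP//B3LYP-D3(BJ)/def2-SVP in the gas phase.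

The blind forecast of 14.0 kcal/mol for the barrier in electronic energy above the separated molecules at ωB97M-V/def2-TZVP//B3LYP-D3(BJ)/def2-SVP in the gas phase proved 1.6 kcal/mol too low, which counts as a hit.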